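`CO[c:8]1o[cH:1][cH:5][cH:3]1.COCC[CH:9]=[O:7]`

Study notes, furan plus aldehyde. C8 of the five-membered ring carries a methoxy group and sits next to the ring oxygen. C1, on the other side of that oxygen, carries only hydrogen. In the other molecule, C9 is the aldehyde carbon, bearing a hydrogen and a methoxyethyl chain, and O7 is its oxygen. As drawn: `CO[c:8]1o[cH:1][cH:5][cH:3]1.COCC[CH:9]=[O:7]>>COCC[C@H:9]1[C@@:8]2(OC)O[C@H:1]([CH:5]=[CH:3]2)[O:7]1`.

As drawn, from left to right, this step is a hetero-Diels-Alder reaction of a diene with a heterodienophile.

Two bonds form, C8-C9 and C1-O7. C9-O7 drops to a single bond, C8-C3 and C5-C1 drop to single bonds, and C3-C5 rises to a double bond. On this exo path the reacting atoms form a ring of six atoms at the transition state.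

The forecaster reasoned that the methoxy group would enrich the diene. It expected a poor orbital match with a plain aliphatic aldehyde. It thought that joining C9 to the methoxy-bearing C8 would bring no electronic help, and it reasoned that this would push the barrier up. The forecaster judged that an allowed, fairly synchronous step would offset part of that. The forecaster reasoned that two new single bonds in place of two pi bonds should release energy. It thought the lost ring stabilization and the one-atom oxygen bridge would take back much of that gain. It expected the oxygens at C8 to return some, and it concluded that the reaction would still release energy overall.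

Now the energies. Here the level is ωB97M-V/def2-TZVP//B3LYP-D3(BJ)/def2-SVP in the gas phase, energies are told in electronic energy and a barrier is measured from the separated molecules, save where something else is named.

The saddle point sits at a barrier of 27.5 kcal/mol above the separated molecules, in electronic energy at ωB97M-V/def2-TZVP//B3LYP-D3(BJ)/def2-SVP in the gas phase. The blind forecast of 28.0 kcal/mol for the barrier in electronic energy above the separated molecules at ωB97M-V/def2-TZVP//B3LYP-D3(BJ)/def2-SVP in the gas phase came out 0.5 kcal/mol too high, which counts as a hit.

Up the ladder of energy kinds, the next rung is a barrier of 29.4 kcal/mol above the separated molecules, in electronic energy with zero-point energy at ωB97M-V/def2-TZVP//B3LYP-D3(BJ)/def2-SVP in the gas phase. Then comes a barrier of 28.5 kcal/mol above the separated molecules, in enthalpy at ωB97M-V/def2-TZVP//B3LYP-D3(BJ)/def2-SVP in the gas phase. The calculation next arrives at a barrier of 43.1 kcal/mol above the separated molecules, in free energy (harmonic, 1 atm) at ωB97M-V/def2-TZVP//B3LYP-D3(BJ)/def2-SVP in the gas phase. Changing the treatment of the low modes leaves a barrier of 43.7 kcal/mol above the separated molecules, in free energy (low modes after Grimme, 1 atm) at ωB97M-V/def2-TZVP//B3LYP-D3(BJ)/def2-SVP in the gas phase.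

The standard state of a free energy for a dissolved species is the reference concentration to which its value is tied, where a gas value is tied to a reference pressure. On that footing the step has a barrier of 41.2 kcal/mol above the separated molecules, in free energy (harmonic, 1 M) at ωB97M-V/def2-TZVP//B3LYP-D3(BJ)/def2-SVP in the gas phase. The low-mode variant has a barrier of 41.9 kcal/mol above the separated molecules, in free energy (low modes after Grimme, 1 M) at ωB97M-V/def2-TZVP//B3LYP-D3(BJ)/def2-SVP in the gas phase.

Next, the same structures under other methods. Keeping the structures of the saddle point and of the minima on both sides as B3LYP-D3(BJ)/def2-SVP gave them, the barrier in electronic energy above the separated molecules in the gas phase is 25.1 kcal/mol at B3LYP-D3(BJ)/def2-SVP, 29.6 kcal/mol at B3LYP-D3(BJ)/def2-TZVP, 27.1 kcal/mol at M06-2X/6-311+G(d,p), 30.9 kcal/mol at ωB97X-D/def2-TZVP and 27.5 kcal/mol at ωB97M-V/def2-TZVP. Shift by shift, set against B3LYP-D3(BJ)/def2-SVP, B3LYP-D3(BJ)/def2-TZVP//B3LYP-D3(BJ)/def2-SVP raises the barrier, counted from the separated molecules, by 4.5 kcal/mol; both barriers are in electronic energy in the gas phase. Next, set against B3LYP-D3(BJ)/def2-SVP, M06-2X/6-311+G(d,p)//B3LYP-D3(BJ)/def2-SVP raises the barrier, counted from the separated molecules, by 2.0 kcal/mol; both barriers are in electronic energy in the gas phase. Likewise, set against B3LYP-D3(BJ)/def2-SVP, ωB97X-D/def2-TZVP//B3LYP-D3(BJ)/def2-SVP raises the barrier, counted from the separated molecules, by 5.8 kcal/mol; both barriers are in electronic energy in the gas phase.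

Continuum solvent comes last. At B3LYP-D3(BJ)/def2-SVP, in electronic energy, a conductor-like polarizable continuum model of acetonitrile in place of the gas phase raises the barrier, counted from the separated molecules, by 1.4 kcal/mol. Alongside it, at B3LYP-D3(BJ)/def2-SVP, in electronic energy, the SMD (solvation model based on density) continuum model of acetonitrile in place of the gas phase raises the barrier, counted from the separated molecules, by 1.5 kcal/mol. For the other solvent, at B3LYP-D3(BJ)/def2-SVP, in electronic energy, a conductor-like polarizable continuum model of toluene in place of the gas phase moves the barrier, counted from the separated molecules, by 0.8 kcal/mol: the two values count as about the same. Finally, at B3LYP-D3(BJ)/def2-SVP, in electronic energy, the SMD (solvation model based on density) continuum model of toluene in place of the gas phase raises the barrier, counted from the separated molecules, by 1.2 kcal/mol.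

Where does the step lead? The path has a reaction energy of 14.1 kcal/mol between the minima at the two ends of the path, in electronic energy at B3LYP-D3(BJ)/def2-SVP in the gas phase. It also has a reaction energy of 7.2 kcal/mol between the minima at the two ends of the path, in electronic energy at ωB97M-V/def2-TZVP//B3LYP-D3(BJ)/def2-SVP in the gas phase. The step shows a reaction energy of -1.6 kcal/mol between the separate, relaxed molecules of the two sides, in electronic energy at ωB97M-V/def2-TZVP//B3LYP-D3(BJ)/def2-SVP in the gas phase. The blind forecast of -9.0 kcal/mol for the reaction energy in electronic energy between the separate, relaxed molecules of the two sides at ωB97M-V/def2-TZVP//B3LYP-D3(BJ)/def2-SVP in the gas phase came out 7.4 kcal/mol too low.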